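`CC(C)/[CH:5]=[N+:4](/C)[CH2-:3].Cl[C:1]#[CH:2]`

Start with what stays the same in both reactions. There is the alkyne `[CH:2]#[C:1]Cl`, with chlorine on C1 and hydrogen on C2. There is also a three-atom unit in which N4 carries a methyl group and joins C3 to C5.

What differs? You can see it in the two drawings: `CC(C)/[CH:5]=[N+:4](/C)[CH2-:3].Cl[C:1]#[CH:2]>>CC(C)[C@H:5]1[N:4](C)[CH2:3][C:1](Cl)=[CH:2]1` has an isopropyl group on C5, and `C/[N+:4]([CH2-:3])=[CH:5]/[C:7](C)=[O:6].Cl[C:1]#[CH:2]>>C[N:4]1[CH2:3][C:1](Cl)=[CH:2][C@H:5]1[C:7](C)=[O:6]` has an acetyl group there. In both drawings two bonds form, C5-C2 and C3-C1, and the product is a five-membered ring. C5 gains a bond in the reaction, and the change sits directly on that reacting atom. What does it do to the barrier? Does the bond at C5 respond, or the bond at the other end of the unit, or both? Where does charge sit on the reacting atoms?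

Before any number, you need the convention: what follows is electronic energy at ωB97M-V/def2-TZVP on geometries from B3LYP-D3(BJ)/def2-SVP in the gas phase, with each barrier counted from the separated molecules, wherever nothing else is named. Now set the two reactions side by side. From the acetyl member to the isopropyl member the barrier in electronic energy above the separated molecules at ωB97M-V/def2-TZVP//B3LYP-D3(BJ)/def2-SVP in the gas phase goes down by 6.6 kcal/mol, from 6.0 kcal/mol to -0.6 kcal/mol.

Next, look at each transition state, and for that you want bond orders and charges. By bond order is meant the Wiberg bond order in the IAO basis, by charge the IAO charge, at B3LYP-D3(BJ)/def2-SVP. The transition state is early in both members. Begin with C5-C2, the new bond at the carbon that carries the group. How far has it come? The two members are about the same in the share of its change in bond order that C5-C2 has made and the charge on C1, all at the transition state. Move on to C3-C1, the new bond at the other end of the unit. How far has that one come? The share of its change in bond order that C3-C1 has made at the transition state of the acetyl member, 25%, is larger than that at the transition state of the isopropyl member, 15%. Which of the two new bonds has come further in the isopropyl member? C3-C1 and C5-C2 are about equally far along at the transition state of the isopropyl member.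

Where does each reaction end up? The reaction energy in electronic energy between the separate, relaxed molecules of the two sides at ωB97M-V/def2-TZVP//B3LYP-D3(BJ)/def2-SVP in the gas phase for the acetyl member, -78.7 kcal/mol, is higher than that for the isopropyl member, -95.4 kcal/mol. How does the barrier look with the energies of the geometry calculation itself? The barrier in electronic energy above the separated molecules at B3LYP-D3(BJ)/def2-SVP in the gas phase for the isopropyl member, -2.9 kcal/mol, is lower than that for the acetyl member, 2.8 kcal/mol.

Back at the transition states, turn to the atoms. Take C5, where the group sits: the charge on C5 at the transition state of the acetyl member, -0.19 e, is more negative than that at the transition state of the isopropyl member, -0.15 e. Next comes C2, the partner of C5 in the new bond: the charge on C2 at the transition state of the acetyl member, -0.25 e, is more positive than that at the transition state of the isopropyl member, -0.28 e. Then C3, at the other end of the unit: the charge on C3 at the transition state of the isopropyl member, -0.34 e, is more negative than that at the transition state of the acetyl member, -0.21 e. Does the charge on C3 go along with the barrier here? In this pair the lower barrier in electronic energy above the separated molecules at ωB97M-V/def2-TZVP//B3LYP-D3(BJ)/def2-SVP in the gas phase goes with the more negative charge on C3 at the transition state.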